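The first structure is `CC1(C)OC2(N)NC12C`, with labels `C[C:1]12[C:4](N)([O:9][C:6]1(C)[CH3:5])[NH:10]2`. It holds two fused rings, one of four atoms and one of three. The ring with the oxygen is made of C1, C4, O9 and C6. The ring with the nitrogen is made of C1, C4 and N10. C1 and C4 belong to both rings. C4 also bears an amino group and C1 a methyl group. C6 bears two methyl groups, one of which is C5 with H5 on it.

What does the opening step change? Between its two sides, in step 1 C4-C1 and C6-O9 break. Each of these bonds sits in the ring with the oxygen, and one of them is the bond that the two rings share. With the two bonds gone, both rings are open.

What molecule does that give? It gives `CC(C)=C(C)NC(N)=O`, with labels `C[C:1](=[C:6](C)[CH3:5])[NH:10][C:4](N)=[O:9]`, an acyclic molecule. C1-C6 rises to a double bond, and C4-O9 rises to a double bond. N10, which closed the ring with the nitrogen in the reactant, is in the product the one link from C1 to C4. C4 is a carbonyl carbon there, with a nitrogen on either side: N10 and the amino group. C1 and C6 make an alkene with four substituents: a methyl group and N10 on C1, two methyl groups on C6. The amino group and the three methyl groups are drawn alike on both sides of this step.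

How much of each breaking bond is left at the saddle point? The reacting atoms C1, C4, O9 and C6 form a ring of four atoms there. A word on terms: by bond order is meant the Wiberg bond order in the IAO basis, by charge the IAO charge, at B3LYP-D3(BJ)/def2-SVP on the data set's geometries. The two breaking bonds appear as C4-C1 with a bond order of 0.58 at the saddle point of step 1 and C6-O9 with a bond order of 0.34. The optimised structure has lengths of 1.65 Å for C4-C1 and 2.08 Å for C6-O9.

And the other two bonds of that ring? They show up as C1-C6 with a bond order of 1.16 and C4-O9 with a bond order of 1.20.

What is a label worth once it is carried into the next step?

An atom keeps its label through the whole chain. Among like atoms of a molecule, which one carries a label on is our convention, no finding.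

What does `C[C:6]([CH3:5])=[C:1](C)[NH:10][C:4](N)=[O:9]` offer the second step? C5 is a methyl carbon on C6, and H5 is one of its hydrogens. C5, C6, C1, N10 and C4 are bonded in a row. With H5 they are the six reacting atoms, which form a ring of six atoms at the saddle point. On the bonds: in step 2 C4-H5 forms and C5-H5 and N10-C4 break. H5 is on C5 in the reactant and on C4 in the product.

What do the products look like? There are two molecules, `[H]/N=C(\C)C(=C)C` with labels `[H]/[N:10]=[C:1](\C)[C:6](C)=[CH2:5]`, and `NC=O` with labels `N[CH:4]=[O:9]`. In the one that holds N10, N10-C1 rises to a double bond, C1-C6 drops to a single bond, and C5-C6 rises to a double bond. C5 has become a methylene end. The other product holds C4 with the former H5 on it. O9 is the carbonyl oxygen on C4 on both sides of this step, and the amino group is on C4 on both sides too.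

Where does H5 stand between its two carbons at the saddle point? The geometry shows a C5-H5 distance of 1.31 Å at the saddle point of step 2 and a C4-H5 distance of 1.39 Å. In bond orders these two contacts are C5-H5 with a bond order of 0.51 and C4-H5 with a bond order of 0.40.

How much is left of the bond from N10 to the carbonyl carbon? It comes out as N10-C4 with a bond order of 0.37, at an N10-C4 distance of 2.06 Å.

And the three bonds that are redrawn between single and double? They appear as C5-C6 with a bond order of 1.30, C1-C6 with a bond order of 1.37 and N10-C1 with a bond order of 1.45.

What has changed over the whole sequence of computed steps? From the first structure to the last, by the labels: C4-H5 is there at the end and was not at the start; C4-C1, C6-O9, C5-H5 and N10-C4 were there at the start and are not at the end.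

How high do the two saddle points lie, and what kind of energy is meant?

A barrier counts from the side before its step, each molecule optimised on its own; all energies are electronic energies, without zero-point or thermal corrections, at B3LYP-D3/TZVP in the gas phase. The RGD1 data set reports no path followed from any of these saddle points at a DFT level: it tied each to its reaction by a trained classifier; the energies, at B3LYP-D3/TZVP, are the set's; the bond orders and charges, at B3LYP-D3(BJ)/def2-SVP on its geometries, are ours. The data set lists step 1 in the opposite direction: there the side told here as the reactant is listed as the product, and the barrier told here is counted from the data set's own energies of the saddle point and of that side.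

What joins the two steps into one profile?

Each step is an entry of its own in the data set; we have joined them: one entry's product is the next entry's reactant, and its energies in the two entries agree within 0.05 kcal/mol. Whether a molecule would take this road, the numbers do not say. The profile in kcal/mol, heights counted from the starting molecule: step 1, a barrier of 31.2 to a saddle point at 31.2, product at -54.0; step 2, a barrier of 61.7 to a saddle point at 7.7, products at -30.3.

How is one of these heights made? The product of step 1 lies 54.0 kcal/mol below the starting molecule; step 2's barrier is 61.7 kcal/mol; so its saddle point lies 7.7 kcal/mol above the starting molecule.

Where is the top? The highest point of this chain is the saddle point of step 1, 31.2 kcal/mol above the starting molecule.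

What is the largest rise? The largest rise from a point of this chain to a later saddle point is 61.7 kcal/mol, from the product of step 1 to the saddle point of step 2.

Where does this road end? This chain ends 30.3 kcal/mol below the starting molecule.

What do the numbers say of the two steps side by side? Step 2 has the largest barrier, 61.7 kcal/mol, which is also the largest rise to any later saddle point: judged by electronic energy, it is the slowest step of this chain. The slowest step of this chain is not its highest point: step 2 has the largest barrier, and the highest point is the saddle point of step 1.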